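`Cn1c[n:8][cH:9]c1`

Start with what sits at the reacting atoms as drawn: N8 is a ring nitrogen with no hydrogen on it, and its ring neighbour C9 carries the hydrogen H9, as you can see in `Cn1c[n:8][cH:9]c1>>Cn1c[c-:9][nH:8][cH+]1`. A class here gathers steps in which the same bonds change; in this step a hydrogen-nitrogen bond forms and a carbon-hydrogen bond breaks; its fellow members are steps that start from one molecule, from two public data sets, recomputed here. Of a structure only the changing bonds, and which of them have an atom in common, decide on membership; 9 non-hydrogen atoms is the largest member's size.

What is the starting molecule? You are looking at an imidazole, a five-membered ring of three carbons and two nitrogens, and the reactant as drawn carries no formal charge. Where is the methyl group? It stands on the ring nitrogen that has no label. One unlabelled ring carbon links that nitrogen to N8, another links it to C9, and each of these two carbons bears a hydrogen of its own.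

Which bonds change? Two of them, and they have H9 in common. C9-H9 breaks and N8-H9 forms, and C9 and N8 are directly bonded to each other in the ring.

And what is new in the product? N8 now bears the former H9, C9 bears a formal negative charge, and the carbon between the two nitrogens bears a formal positive charge.

In this class one molecule passes through the saddle point; level, geometries and harmonic frequencies: B3LYP-D3(BJ)/def2-SVP, gas phase; both barriers count from the minimum at the reactant end of the path. The energy that vibrations keep at absolute zero, the zero-point energy, differs between starting point and saddle point: that difference is added to the electronic barrier. This step has an electronic barrier of 87.6 kcal/mol; with zero-point energy it stands at 83.4 kcal/mol: a correction of -4.2 kcal/mol. Among 197 steps of this class the correction runs from -4.3 kcal/mol to -3.2 kcal/mol in four cases of five, with -3.7 kcal/mol as its median; the step told here lies inside that range. An estimate for a further step of the class: its electronic barrier with 3.7 kcal/mol taken off, give or take 0.6 kcal/mol; at least four counted steps in five bear that out. Here: 83.9 kcal/mol with the median correction, 83.4 kcal/mol by the calculation: 0.5 kcal/mol apart, inside the margin.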